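Question: for the loss of acetic acid from cyclobutyl acetate, `C[C:9](=[O:3])[O:6][C@H:7]1CC[CH2:4]1>>C[C:9]([OH:3])=[O:6].C1C[CH:4]=[CH:7]1`, how high is the barrier, how long are the changing bonds at the transition state, and where on the path does the transition state lie?

The forecaster thought at once of an elimination through a ring of moving atoms. It pictured O3 taking H4 from C4 while the acetate oxygen O6 leaves C7. The forecaster reasoned that no charged intermediate would appear and that the cost should depend on the ring of moving atoms and on the double-bond character growing between C4 and C7. The forecaster argued that a double bond inside a four-membered ring should be costly to make and, mistakenly, that the ring could not easily flatten for it (a cyclobutane ring in fact flattens easily). The barrier was therefore expected to exceed that of an ordinary open-chain secondary acetate. For the geometry, the forecaster assumed that the carbon-oxygen bond would be strongly stretched at the saddle point, though not wholly gone. It thought that the hydrogen would be near the midpoint of its transfer to O3. The forecaster concluded that cleavage of the carbon-oxygen bond would run ahead of the hydrogen transfer and that the product alkene would be high in energy. From these two points it inferred that the transition state should be late.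

Now the structures themselves. The reactant `C[C:9](=[O:3])[O:6][CH:7]1CC[CH2:4]1` carries the acetate group on C7 of a four-membered carbon ring, and C4 is the ring neighbour of C7 that bears H4. The products are `C[C:9](=[O:6])[OH:3]` and `[CH:4]1=[CH:7]CC1`. H4-O3 forms, while H4-C4 breaks and C7-O6 breaks. C4-C7 rises to a double bond in the ring. Within the acetate, O6-C9 rises to a double bond, and C9-O3 drops to a single bond. The reacting atoms H4, O3, C9, O6, C7 and C4 close a ring of six atoms at the transition state. In the calculation the path has a single stage.

The geometry comes next, starting with the hydrogen. H4 begins on carbon, with H4-C4 at 1.10 Å at the reactant end of the path. The optimised saddle point has H4-C4 at 1.32 Å at the transition state and H4-O3 at 1.29 Å. The forecast of 1.30 Å for H4-O3 is 0.01 Å longer than the calculated value and counts as a hit. The bond to the leaving oxygen starts with C7-O6 at 1.43 Å at the reactant end of the path, and the saddle point shows C7-O6 at 2.04 Å at the transition state. On this distance, the forecast of 2.00 Å for C7-O6 is 0.04 Å shorter than the calculated value and counts as a hit. The four atoms that must line up for the elimination show an angle H4-C4-C7-O6 of -5° at the transition state.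

How high is the climb? A word on conventions: barriers are counted from the minimum at the reactant end of the path; unless something else is named they are given in electronic energy, in the gas phase, at ωB97M-V/def2-TZVP//B3LYP-D3(BJ)/def2-SVP. The calculation finds a barrier in electronic energy above the minimum at the reactant end of the path at ωB97M-V/def2-TZVP//B3LYP-D3(BJ)/def2-SVP in the gas phase that comes to 51.8 kcal/mol. The blind forecast of 47.0 kcal/mol for the barrier in electronic energy above the minimum at the reactant end of the path at ωB97M-V/def2-TZVP//B3LYP-D3(BJ)/def2-SVP in the gas phase lies 4.8 kcal/mol under the calculated value. The products lie at a reaction energy in electronic energy between the minima at the two ends of the path at ωB97M-V/def2-TZVP//B3LYP-D3(BJ)/def2-SVP in the gas phase that comes to 15.9 kcal/mol.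

What remains is the place of the transition state on the path, which is read from bond orders. Here by bond order is meant the Wiberg bond order in the IAO basis, by charge the IAO charge, at B3LYP-D3(BJ)/def2-SVP. For the hydrogen, H4-O3 stands at 48% of its change in bond order at the transition state, and H4-C4 stands at 54% of its change in bond order. For the leaving group, C7-O6 stands at 64% of its change in bond order. Over all of them, the three forming and breaking bonds have made 55% of their change in bond order on average. The same analysis yields a synchronicity of 0.92 at the transition state. As to position, the blind forecast that the transition state would be late does not hold: the transition state is central.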